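`C1C[N+:2]([O-:1])=[CH:7]C1.COCC[C:8]#[CH:4]`

Notes to self, read from the drawings upward.

One partner is a five-membered ring holding one nitrogen and four carbons. The nitrogen is N2, with a formal positive charge. O1 sits on N2 and carries a formal negative charge. C7 is the ring carbon joined to N2 by a double bond, and it has one hydrogen. The remaining three ring carbons are methylene groups, and one of them sits on N2 and another on C7.

The other partner is an open chain with a triple bond at its end. C4 is the outer alkyne carbon and bears only a hydrogen. C8 is the inner alkyne carbon and bears a two-carbon chain that ends in a methoxy group. That makes the two alkyne carbons different: one with a hydrogen, one with the chain.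

Written out, the step is `C1C[N+:2]([O-:1])=[CH:7]C1.COCC[C:8]#[CH:4]>>COCC[C:8]1=[CH:4][C@@H:7]2CCC[N:2]2[O:1]1`.

The step drawn here, read from left to right, is a 1,3-dipolar cycloaddition of a nitrone to an alkyne.

Reading across the arrow, C7-C4 is a new bond and O1-C8 is a new bond. C7-N2 drops to a single bond. C4-C8 is drawn triple on the left and double on the right. The chain stays on C8, and C7 keeps its hydrogen. The molecule on the right has two five-membered rings that share one bond.

Conventions for these notes: energies are given in electronic energy at B3LYP-D3(BJ)/def2-SVP in the gas phase and a barrier is counted from the complex of the two partners, unless something else is named. Also, by bond order is meant the Wiberg bond order in the IAO basis, by charge the IAO charge.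

The two contacts to watch are C7-C4 and O1-C8. At 3% of the stretch of the path in which the bonds change, the electronic energy at B3LYP-D3(BJ)/def2-SVP in the gas phase is 8.1 kcal/mol above the complex of the two partners, with C7-C4 at 2.60 Å (bond order 0.06), O1-C8 at 2.54 Å (0.06).

Where does the transition state lie? The transition state is reached at 39% of the stretch of the path in which the bonds change.

How far have the two forming bonds come at that point? The two forming bonds have made 32% of their change in bond order at the transition state, on average: by that measure (under 40% early, over 60% late) it is early; where it lies on the way, in per cent of the stretch, is another measure.

How high is the barrier? The climb comes out as a 16.8 kcal/mol barrier above the complex of the two partners, in electronic energy at B3LYP-D3(BJ)/def2-SVP in the gas phase. Beside it stands a 19.7 kcal/mol barrier above the complex of the two partners, in electronic energy at ωB97M-V/def2-TZVP//B3LYP-D3(BJ)/def2-SVP in the gas phase.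

The path has a single stage.

Then back to C7 with C4, and O1 with C8. At 96% of the stretch of the path in which the bonds change, the electronic energy at B3LYP-D3(BJ)/def2-SVP in the gas phase is 28.5 kcal/mol below the complex of the two partners, with C7-C4 at 1.58 Å (bond order 0.96), O1-C8 at 1.48 Å (0.94).

The path goes on beyond the point at 96% of that stretch: the energy there is still 11.0 kcal/mol above the minimum at the product end of the path. The calculation has a reaction energy that comes to -39.5 kcal/mol between the minima at the two ends of the path, in electronic energy at B3LYP-D3(BJ)/def2-SVP in the gas phase.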